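Let us start with what the drawing shows. The ylide `[CH2-:6]/[N+:8](C)=[CH:9]\C#N` has two carbon ends on the positively charged N8, which also carries a methyl group. C6 is a bare methylene end with the formal negative charge, and C9 bears a hydrogen and the cyano group. The alkyne `[CH:2]#[C:7]OCC` has the ethoxy group on C7, while C2 carries only a hydrogen. In the product `CCO[C:7]1=[CH:2][CH2:6][N:8](C)[C@@H:9]1C#N` the C9-C7 bond forms and the C6-C2 bond forms. The drawn product is a five-membered ring that keeps the ethoxy group on its double bond.

What would one say without a computer? The forecaster reasoned that such ylides are high in energy and that their barriers should be low. It thought that the ethoxy group on the alkyne and the cyano group on the ylide would weaken the orbital match, and that this should push the barrier up somewhat. The forecaster judged that the small terminal alkyne would keep the barrier from going higher. For the reaction energy, the forecaster argued that trading a pi bond of the alkyne and the ylide pi system for two carbon-carbon sigma bonds should release a great deal of energy. It reasoned that losing the charge separation of the ylide would add to the driving force.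

Now we need an energy, and a convention for it: unless something else is named, an energy here is an electronic energy at ωB97M-V/def2-TZVP on geometries from B3LYP-D3(BJ)/def2-SVP in the gas phase, and a barrier is counted from the separated molecules. For this saddle point we write on the board a 2.8 kcal/mol barrier in electronic energy above the separated molecules at ωB97M-V/def2-TZVP//B3LYP-D3(BJ)/def2-SVP in the gas phase. The blind forecast of 10.0 kcal/mol for the barrier in electronic energy above the separated molecules at ωB97M-V/def2-TZVP//B3LYP-D3(BJ)/def2-SVP in the gas phase came out 7.2 kcal/mol too high. Across the whole step we note a reaction energy of -86.4 kcal/mol in electronic energy between the separate, relaxed molecules of the two sides at ωB97M-V/def2-TZVP//B3LYP-D3(BJ)/def2-SVP in the gas phase. On the energy of the step, the blind forecast of -62.0 kcal/mol for the reaction energy in electronic energy between the separate, relaxed molecules of the two sides at ωB97M-V/def2-TZVP//B3LYP-D3(BJ)/def2-SVP in the gas phase came out 24.4 kcal/mol too high.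

The same saddle point carries other numbers as well: on the geometries optimised at B3LYP-D3(BJ)/def2-SVP, the saddle point's and those of the minima on both sides, the barrier in electronic energy above the separated molecules in the gas phase comes to 0.6 kcal/mol at B3LYP-D3(BJ)/def2-SVP, -0.7 kcal/mol at B3LYP-D3(BJ)/6-31G(d), 3.5 kcal/mol at B3LYP-D3(BJ)/def2-TZVP, 5.3 kcal/mol at ωB97X-D/def2-TZVP and 2.8 kcal/mol at ωB97M-V/def2-TZVP. Against the level of the geometry itself, in electronic energy in the gas phase, the change from B3LYP-D3(BJ)/def2-SVP to B3LYP-D3(BJ)/6-31G(d)//B3LYP-D3(BJ)/def2-SVP lowers the barrier, counted from the separated molecules, by 1.3 kcal/mol. With the bigger basis, in electronic energy in the gas phase, the change from B3LYP-D3(BJ)/def2-SVP to B3LYP-D3(BJ)/def2-TZVP//B3LYP-D3(BJ)/def2-SVP raises the barrier, counted from the separated molecules, by 2.8 kcal/mol. With another functional, in electronic energy in the gas phase, the change from B3LYP-D3(BJ)/def2-SVP to ωB97X-D/def2-TZVP//B3LYP-D3(BJ)/def2-SVP raises the barrier, counted from the separated molecules, by 4.6 kcal/mol.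

The medium comes at the end. For toluene, going from the gas phase to a conductor-like polarizable continuum model of toluene at B3LYP-D3(BJ)/def2-SVP, in electronic energy, raises the barrier, counted from the separated molecules, by 2.0 kcal/mol, and going from the gas phase to the SMD (solvation model based on density) continuum model of toluene at B3LYP-D3(BJ)/def2-SVP, in electronic energy, raises the barrier, counted from the separated molecules, by 1.6 kcal/mol. For acetonitrile, going from the gas phase to a conductor-like polarizable continuum model of acetonitrile at B3LYP-D3(BJ)/def2-SVP, in electronic energy, raises the barrier, counted from the separated molecules, by 3.7 kcal/mol, and going from the gas phase to the SMD (solvation model based on density) continuum model of acetonitrile at B3LYP-D3(BJ)/def2-SVP, in electronic energy, raises the barrier, counted from the separated molecules, by 3.1 kcal/mol.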